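Bonds to sort out in `[H]/[N:8]=[CH:6]/C.C#[C:2][CH2:5][NH:3]CC>>CC[N:3]=[CH2:5].C#[C:2][CH:6](C)[NH2:8]`: C6-C2 and N8-H3 to make, C2-C5 and H3-N3 to break. By its class are meant the steps of two public data sets, computed anew, that share its pattern of bonds formed, broken and changed in order between the same elements.

Now the molecules, reacting atoms included. `[H]/[N:8]=[CH:6]/C` is an imine: C6 bears a methyl group and one hydrogen and is double-bonded to N8, which bears one hydrogen of its own. `C#[C:2][CH2:5][NH:3]CC` is a secondary amine that carries a terminal alkyne: N3 bears H3, an ethyl group and the methylene carbon C5, and C5 is singly bonded to C2, the inner carbon of the alkyne. Note for later: the triple bond at C2 is drawn the same on both sides of the reaction, and so is the ethyl group on N3. Neither molecule carries a formal charge as drawn.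

Two atoms change partner. C2, with the rest of the alkyne, is bonded to C5 in the amine and to C6 in the product, as C2-C5 breaks and C6-C2 forms. H3 is bonded to N3 in the amine and to N8 in the product, as H3-N3 breaks and N8-H3 forms. C5-N3 rises to a double bond and C6-N8 drops to a single bond. At the saddle point the reacting atoms form a ring of six atoms, running C2, C5, N3, H3, N8, C6 and back to C2.

New in the products: `[CH2:5]=[N:3]CC` is an imine in which N3 bears the ethyl group and C5 bears two hydrogens. In `C#[C:2][CH:6](C)[NH2:8]`, C6 now bears the ethynyl group, the methyl group, one hydrogen and N8, and N8 bears two hydrogens, the former H3 among them.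

Both barriers are electronic energies in the gas phase, counted from the separated molecules, on geometries from B3LYP-D3(BJ)/def2-SVP. Between M06-2X/def2-TZVP and ωB97M-V/def2-TZVP this step's barrier moves by +2.4 kcal/mol: from 54.5 kcal/mol to 56.9 kcal/mol. Of its class 88 steps are computed alike: for them that move has a median of +1.9 kcal/mol, and eight of ten lie between +0.4 kcal/mol and +2.6 kcal/mol: this step lies inside that span. What to allow for on a next step of this class computed alike: 1.5 kcal/mol around the barrier at M06-2X/def2-TZVP with the class's median added, as in eight of ten or more of these steps. On this step itself 54.5 kcal/mol with the median added gives 56.4 kcal/mol, 0.5 kcal/mol from the 56.9 kcal/mol at ωB97M-V/def2-TZVP: within that allowance; taken as it is, the barrier at M06-2X/def2-TZVP misses that at ωB97M-V/def2-TZVP by 2.4 kcal/mol; this step is itself among the 88 steps counted.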